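The bonds to be made and broken are read by atom label from the drawn reaction, `N[C:6](N)=[N:3]/[C:5](N)=[CH:2]/N>>N[C:6]1(N)[N:3]=[C:5](N)[CH:2]1N`. The steps of one class all share one pattern of changing bonds between the same elements; in this step a carbon-carbon bond forms, a carbon-nitrogen single bond becomes a double bond, a carbon-carbon double bond becomes a single bond and a carbon-nitrogen double bond becomes a single bond; the members are steps that start from one molecule, taken from a public data set and computed anew. Membership goes by the changing bonds and by which of them share an atom, not by what else the molecule bears; the largest member has 10 non-hydrogen atoms. The one bond to be made joins C6 to C2, and none is broken outright: C5-C2 and C6-N3 each drop to a single bond, while C5-N3 rises to a double bond. The reactant is a neutral open chain with no ring in it, and the reacting atoms run C6, N3, C5, C2 along that chain. Double bonds stand at C6-N3 and C5-C2, with a single bond at C5-N3 between them. C6, at one end, bears two amino groups. C5 bears one amino group. C2, at the other end, bears one amino group and one hydrogen. N3 bears no group, only its two chain neighbours. At the saddle point the reacting atoms form a ring of four atoms. The product is a neutral four-membered ring, closed by the new C6-C2 bond, with its double bond at C5-N3. C6 is now a saturated ring carbon carrying two amino groups, and C2 is a saturated ring carbon carrying an amino group and a hydrogen. On geometries from B3LYP-D3(BJ)/def2-SVP throughout: electronic energies in the gas phase, with barriers from the minimum at the reactant end of the path. This step's barrier is 39.4 kcal/mol at M06-2X/def2-TZVP and 37.8 kcal/mol at ωB97M-V/def2-TZVP: it moves by -1.6 kcal/mol. Its class, 289 steps computed alike, has a median of -2.1 kcal/mol for that change, with eight of ten from -2.8 kcal/mol to -1.5 kcal/mol: this step lies inside that span. With the median of the class added, the barrier at M06-2X/def2-TZVP met the one at ωB97M-V/def2-TZVP within 0.7 kcal/mol in eight of ten or more of the counted steps; the same sum and allowance serve for a next step computed alike. Left as it stands, this step's 39.4 kcal/mol at M06-2X/def2-TZVP lies 1.6 kcal/mol from its barrier at ωB97M-V/def2-TZVP; once the median is added the distance is 0.5 kcal/mol (the sum: 37.3 kcal/mol): within the allowance. This step is itself among the 289 steps counted.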